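`CC/[CH:8]=[N+:9](/C)[CH2-:6].C/[CH:5]=[CH:1]/CC#N`

Notes for later. Start with the bonds. Two bonds have to form: C8-C1 and C6-C5. Two drawn double bonds go the other way: C8-N9 drops to a single bond and C1-C5 drops to a single bond. No bond is drawn as breaking outright, so both partners stay whole and end up in one molecule.

The reaction as drawn: `CC/[CH:8]=[N+:9](/C)[CH2-:6].C/[CH:5]=[CH:1]/CC#N>>CC[C@H:8]1[N:9](C)[CH2:6][C@@H:5](C)[C@@H:1]1CC#N`

As drawn, from left to right, this step is a 1,3-dipolar cycloaddition of an azomethine ylide to an alkene.

Reading the left side: in the ylide, N9 carries the formal plus charge and a methyl group, and it is double-bonded to C8, which holds an ethyl group. C6 is the methylene end, with the formal minus charge, joined to N9 by a single bond. In the alkene, C5 holds a methyl group and C1 holds a cyanomethyl arm, and these two substituents are drawn trans across C1-C5.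

Reading the right side: the ring holds five atoms, going round as C8, N9, C6, C5 and C1, and N9 keeps its methyl group. The formal charges are gone. Three neighbouring ring carbons, C8, C1 and C5, carry the ethyl group, the cyanomethyl arm and the methyl group, and each is drawn as a stereocentre. The transition state carries the label exo, with methyl as the reference group, and its reacting atoms form a ring of five atoms.

Now the calculation. Convention for these notes: unless the sentence names something else, read every energy as electronic energy at B3LYP-D3(BJ)/def2-SVP in the gas phase and every barrier as measured from the complex of the two partners. For the bonds, the bond orders are of Wiberg's kind, in the IAO basis and the charges are IAO charges.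

Take the pairs C8 with C1 and C6 with C5 along the stretch where they join. 1% of the way along the stretch of the path in which the bonds change, the electronic energy at B3LYP-D3(BJ)/def2-SVP in the gas phase lies 1.4 kcal/mol above the complex of the two partners; C8-C1 measures 2.85 Å (bond order 0.07), C6-C5 measures 2.88 Å (0.08).

Where on that stretch does the transition state lie? The transition state is reached at 35% of the stretch of the path in which the bonds change.

How high is that saddle point? The climb comes out as a barrier of 3.9 kcal/mol in electronic energy above the complex of the two partners at B3LYP-D3(BJ)/def2-SVP in the gas phase. Right beside it goes a barrier of 5.6 kcal/mol in electronic energy above the complex of the two partners at ωB97M-V/def2-TZVP//B3LYP-D3(BJ)/def2-SVP in the gas phase.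

How far have the bond changes come by then? Judged by how far the bond changes have come at the transition state, 24% on average (under 40% early, over 60% late), the transition state is early; the per cent of the stretch says where it lies on the way, which is another measure.

The path has a single stage.

Back to C8 and C1, and to C6 and C5, beyond the saddle point. 76% of the way along the stretch of the path in which the bonds change, the electronic energy at B3LYP-D3(BJ)/def2-SVP in the gas phase lies 18.7 kcal/mol below the complex of the two partners; C8-C1 measures 2.00 Å (bond order 0.75), C6-C5 measures 1.90 Å (0.80).

At 76% of that stretch the path is not yet at its end: the energy there lies 39.7 kcal/mol above the minimum at the product end of the path. The calculation gives a reaction energy of -58.4 kcal/mol in electronic energy between the minima at the two ends of the path at B3LYP-D3(BJ)/def2-SVP in the gas phase.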